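`[N:3]1=[CH:1][NH:2][CH2:7][CH2:5]1`

One bond has to break here, C7-C5, the carbon-carbon bond at the saturated side of the ring, and no new bond is made between atoms that were apart. The starting material `[N:3]1=[CH:1][NH:2][CH2:7][CH2:5]1` is a five-membered ring. In it N3 is doubly bonded to C1, C1 carries the N2 that bears a hydrogen, and the two methylene groups C7 and C5 close the loop between N2 and N3. Once C7-C5 breaks, the ring is gone and an open chain remains, `[N:3](/[CH:1]=[NH+:2]\[CH2-:7])=[CH2:5]`. As drawn, N3-C1 drops to a single bond, C1-N2 rises to a double bond, and C5-N3 also rises to a double bond, so C5 ends as a terminal methylene group on N3. At the opposite end of the chain C7 is written as a carbanion next to a positively charged N2. The product is thus neutral overall but carries two formal charges, where the ring carried none.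

For somebody who wants to know what such a ring opening costs, two questions are open. How high is the saddle point above the ring? And how does that number depend on the level chosen to evaluate it? A word on conventions comes before any energy: barriers are counted from the minimum at the reactant end of the path; unless something else is named they are given in electronic energy, in the gas phase, at B3LYP-D3(BJ)/def2-SVP. The saddle point and the minima on either side of it were optimised at that level, and each other level is a single point on those structures.

For the opening of the ring the calculation gives a barrier in electronic energy above the minimum at the reactant end of the path at B3LYP-D3(BJ)/def2-SVP in the gas phase that comes to 50.4 kcal/mol. The open chain itself lies at a reaction energy of 44.6 kcal/mol in electronic energy between the minima at the two ends of the path at B3LYP-D3(BJ)/def2-SVP in the gas phase.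

Next comes the same method and basis set with the dispersion term left out. There the result is a barrier in electronic energy above the minimum at the reactant end of the path at B3LYP/def2-SVP//B3LYP-D3(BJ)/def2-SVP in the gas phase that comes to 50.6 kcal/mol, with a reaction energy of 44.4 kcal/mol in electronic energy between the minima at the two ends of the path at B3LYP/def2-SVP//B3LYP-D3(BJ)/def2-SVP in the gas phase. Set against the geometry's own level, in electronic energy in the gas phase, the change from B3LYP-D3(BJ)/def2-SVP to B3LYP/def2-SVP//B3LYP-D3(BJ)/def2-SVP moves the barrier, counted from the minimum at the reactant end of the path, by 0.2 kcal/mol, which counts as about the same.

The third level differs in both method and basis set. Here the ring opening has a barrier in electronic energy above the minimum at the reactant end of the path at ωB97M-V/def2-TZVP//B3LYP-D3(BJ)/def2-SVP in the gas phase that comes to 59.7 kcal/mol, and the chain comes with a reaction energy of 56.1 kcal/mol in electronic energy between the minima at the two ends of the path at ωB97M-V/def2-TZVP//B3LYP-D3(BJ)/def2-SVP in the gas phase. As for the shift, in electronic energy in the gas phase, the change from B3LYP-D3(BJ)/def2-SVP to ωB97M-V/def2-TZVP//B3LYP-D3(BJ)/def2-SVP raises the barrier, counted from the minimum at the reactant end of the path, by 9.3 kcal/mol.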